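Student: What happens, bond by bond, when this sulfoxide comes apart into two molecules?

Tutor: Let us begin with the bonds that have to be made and broken, and read them off the reaction as drawn: `CC(=O)OC[CH2:4][C:1](C)(C)[S@@:9](C)=[O:5]>>CC(=O)OC[CH:4]=[C:1](C)C.C[S:9][OH:5]`. H4-O5 forms, H4-C4 breaks and C1-S9 breaks.

Take the reactant on its own, `CC(=O)OC[CH2:4][C:1](C)(C)[S@@:9](C)=[O:5]`, and walk along it from the ester group. The ester oxygen is joined to a methylene group, and that methylene group is joined to C4. C4 carries H4 and one other hydrogen and is bonded to C1. C1 has two methyl groups and S9. S9 carries a methyl group and the doubly bonded oxygen O5. So H4 and S9 stand on neighbouring carbons, and O5 hangs on S9.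

Now the right-hand side. One product, `CC(=O)OC[CH:4]=[C:1](C)C`, keeps the ester group, and C4-C1 rises to a double bond there. The other product, `C[S:9][OH:5]`, holds S9 with its methyl group, O5 on S9, and the former H4 on O5; S9-O5 drops to a single bond there. H4 has moved from C4 to O5, and S9 has left C1.

The step drawn here, read from left to right, is a sulfoxide syn elimination.

Throughout, unless something else is named, barriers are counted from the minimum at the reactant end of the path and given in electronic energy, in the gas phase, at B3LYP-D3(BJ)/def2-SVP. Also, bond orders are Wiberg bond orders in the IAO basis and charges are IAO charges. With those two conventions we can walk the path from the reactant end.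

Look at H4-O5, H4-C4 and C1-S9: 1% of the way along the stretch of the path in which the bonds change, the electronic energy at B3LYP-D3(BJ)/def2-SVP in the gas phase lies 4.6 kcal/mol above the minimum at the reactant end of the path; H4-O5 measures 1.97 Å (bond order 0.05), H4-C4 measures 1.11 Å (0.88), C1-S9 measures 2.04 Å (0.73).

How high is the barrier that the atoms have to cross? The climb comes out as a 19.5 kcal/mol barrier above the minimum at the reactant end of the path, in electronic energy at B3LYP-D3(BJ)/def2-SVP in the gas phase. Beside it stands a 31.6 kcal/mol barrier above the minimum at the reactant end of the path, in electronic energy at ωB97M-V/def2-TZVP//B3LYP-D3(BJ)/def2-SVP in the gas phase.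

Where on the way does the transition state lie? 52% of the stretch of the path in which the bonds change lies before the transition state. The three forming and breaking bonds have made 51% of their change in bond order at the transition state, on average: by that measure (under 40% early, over 60% late) it is central; where it lies on the way, in per cent of the stretch, is another measure.

Now for H4, which leaves C4 and arrives at O5. Do H4-C4 and H4-O5 change one after the other, or do they move as a pair? Along the path H4-C4 and H4-O5 change together. H4-C4 and H4-O5 are about equally far along at the transition state.

And where does C1-S9 stand beside H4-C4 at the transition state? C1-S9 and H4-C4 are about equally far along at the transition state. Along the path the bonds change in one stage.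

Look again at H4-O5, H4-C4 and C1-S9: 100% of the way along the stretch of the path in which the bonds change, the electronic energy at B3LYP-D3(BJ)/def2-SVP in the gas phase lies 5.8 kcal/mol above the minimum at the reactant end of the path; H4-O5 measures 0.99 Å (bond order 0.78), H4-C4 measures 1.88 Å (0.08), C1-S9 measures 2.87 Å (0.06).

The point at 100% of that stretch is not the path's end: its energy stands 5.7 kcal/mol above the minimum at the product end of the path. The step as drawn carries a 0.1 kcal/mol reaction energy between the minima at the two ends of the path, in electronic energy at B3LYP-D3(BJ)/def2-SVP in the gas phase. Oxidised sulfur needs a larger basis than def2-SVP. This step's reaction energy is better taken from ωB97M-V/def2-TZVP, which on the same geometries gives +9.0 kcal/mol.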